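A: Here is the step: `C[C:5]1(C)[CH:8]=[CH:7][C:6](c2ccco2)=[CH:1][S:9]1>>C[C:5](C)=[CH:8]/[CH:7]=[C:6](/c1ccco1)[CH:1]=[S:9]`. S9-C5 is the one bond that breaks, and no bond forms between atoms that were apart.

B: What happens to the double bonds of the ring?

A: S9-C1 rises to a double bond, C5-C8 rises to a double bond and C7-C6 rises to a double bond. C8-C7 drops to a single bond and C6-C1 drops to a single bond. The step drawn here, read from left to right, is a six-electron ring opening of a 2H-thiopyran, in which the bond from sulfur to the saturated ring carbon breaks, to an open-chain thiocarbonyl compound with a cis middle double bond.

B: Read me the substituents off the drawing.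

A: The ring as drawn has six atoms. Two methyl groups stand on C5, and a furan ring stands on C6. C1 carries a hydrogen and is joined to S9, and it ends up as the carbon of the thiocarbonyl group.

B: Where do the structures come from?

A: The saddle point and the minima on both sides were optimised at B3LYP-D3(BJ)/def2-SVP in the gas phase. Every other level is a single point on those structures.

B: Then I have three questions. How high is the barrier at each level? What reaction energy goes with each? And how far does each single point stand from the level of the geometry?

A: Energies are given in electronic energy at B3LYP-D3(BJ)/def2-SVP in the gas phase, unless something else is named, and a barrier is counted from the reactant at its lowest located minimum. For the opening of this ring, the calculation gives a barrier of 24.1 kcal/mol at B3LYP-D3(BJ)/def2-SVP in the gas phase, in electronic energy, above the reactant at its lowest located minimum.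

B: Take the single points in turn.

A: The opening entry is a barrier of 29.9 kcal/mol at M06-2X/6-31G(d)//B3LYP-D3(BJ)/def2-SVP in the gas phase, in electronic energy, above the reactant at its lowest located minimum. The next level, differing in basis set, gives a barrier of 29.8 kcal/mol at M06-2X/6-311+G(d,p)//B3LYP-D3(BJ)/def2-SVP in the gas phase, in electronic energy, above the reactant at its lowest located minimum. The level with another functional and another basis set gives a barrier of 31.0 kcal/mol at ωB97X-D/def2-TZVP//B3LYP-D3(BJ)/def2-SVP in the gas phase, in electronic energy, above the reactant at its lowest located minimum.

B: Now the open-chain product, at the same levels and in the same order.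

A: The ring opening comes with a 12.6 kcal/mol reaction energy at B3LYP-D3(BJ)/def2-SVP in the gas phase, in electronic energy, between the reactant and the product, each at its lowest located minimum. Next comes a 17.3 kcal/mol reaction energy at M06-2X/6-31G(d)//B3LYP-D3(BJ)/def2-SVP in the gas phase, in electronic energy, between the reactant and the product, each at its lowest located minimum. Then stands an 18.0 kcal/mol reaction energy at M06-2X/6-311+G(d,p)//B3LYP-D3(BJ)/def2-SVP in the gas phase, in electronic energy, between the reactant and the product, each at its lowest located minimum. The last entry is a 17.8 kcal/mol reaction energy at ωB97X-D/def2-TZVP//B3LYP-D3(BJ)/def2-SVP in the gas phase, in electronic energy, between the reactant and the product, each at its lowest located minimum.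

B: Back to the barrier. How far does each single point stand from the level of the geometry, beginning with the same first entry?

A: Going from B3LYP-D3(BJ)/def2-SVP to M06-2X/6-31G(d)//B3LYP-D3(BJ)/def2-SVP, in electronic energy in the gas phase, raises the barrier, counted from the reactant at its lowest located minimum, by 5.8 kcal/mol.

B: And with the second basis set?

A: Going from B3LYP-D3(BJ)/def2-SVP to M06-2X/6-311+G(d,p)//B3LYP-D3(BJ)/def2-SVP, in electronic energy in the gas phase, raises the barrier, counted from the reactant at its lowest located minimum, by 5.7 kcal/mol.

B: And the remaining level?

A: Going from B3LYP-D3(BJ)/def2-SVP to ωB97X-D/def2-TZVP//B3LYP-D3(BJ)/def2-SVP, in electronic energy in the gas phase, raises the barrier, counted from the reactant at its lowest located minimum, by 6.9 kcal/mol.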